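What can be read off the drawing before any number is asked for? The reactant `C=C[N:6]([NH2:7])[C:8](C)(C)[OH:3]` has a central nitrogen, N6, that carries three things: a vinyl group, the amino nitrogen N7, and the carbon C8. C8 bears two methyl groups and the hydroxyl oxygen O3. N7 bears the hydrogen H7. The products are `[H]/[N:7]=[N+:6](\C=C)[C-:8](C)C` and water, `[OH2:3]`. In the organic product N6 is drawn with a positive formal charge and C8 with a negative one, and N7 is doubly bonded to N6.

Which bonds must change? C8-O3 breaks, N7-H7 breaks, and O3-H7 forms. The reacting atoms H7, N7, N6, C8 and O3 make a ring of five atoms at the transition state.

What would one expect from this alone? The forecaster reasoned that a product with separated charges should lie high above a neutral alcohol in the gas phase, and it reasoned that parting carbon from oxygen with negative charge left on carbon should be costly. It therefore expected a high barrier. The forecaster argued that a product so high in energy should give a late transition state. On the sequence, the forecaster thought that the hydrogen could not move onto an oxygen still bound to carbon. It reasoned that stretching the carbon-oxygen bond would build charge on oxygen, which would then pull the hydrogen across. It expected the carbon-oxygen bond to go first and the path to run in two stages.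

None of this can be tested until the terms are fixed. For the energies, barriers are counted from the minimum at the reactant end of the path; unless something else is named they are given in electronic energy, in the gas phase, at B3LYP-D3(BJ)/def2-SVP. For the bonds, the bond orders are of Wiberg's kind, in the IAO basis.

Where do the three bonds stand near the start of the stretch, and what has been paid there? The calculation gives a point to look at: 24% into the stretch of the path in which the bonds change, the electronic energy at B3LYP-D3(BJ)/def2-SVP in the gas phase stands at 29.2 kcal/mol above the minimum at the reactant end of the path; O3-H7 is 1.94 Å long (bond order 0.06), C8-O3 is 1.83 Å long (0.64), N7-H7 is 1.03 Å long (0.86).

The next thing to know is the sequence itself. On the sequence: the blind forecast that C8-O3 would change before N7-H7 along the path holds: along the path N7-H7 lags behind C8-O3. And the two bonds to H7, how do they relate? The calculation finds that along the path O3-H7 and N7-H7 change together.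

Where on this stretch does the top lie? According to the calculation, the transition state comes at 73% of the stretch of the path in which the bonds change. On its position: the blind forecast that the transition state would be late does not hold: judged by how far the bond changes have come, the transition state is central.

How high is that top? The path's own level gives a barrier of 44.5 kcal/mol in electronic energy above the minimum at the reactant end of the path at B3LYP-D3(BJ)/def2-SVP in the gas phase. Does a second level move it? On the same geometry the calculation gives a barrier of 44.8 kcal/mol in electronic energy above the minimum at the reactant end of the path at ωB97M-V/def2-TZVP//B3LYP-D3(BJ)/def2-SVP in the gas phase. On the height: the blind forecast of 47.0 kcal/mol for the barrier in electronic energy above the minimum at the reactant end of the path at B3LYP-D3(BJ)/def2-SVP in the gas phase came out 2.5 kcal/mol too high.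

What remains is the product end, where the place of H7 and the distance of O3 from C8 are the things to inspect: 99% into the stretch of the path in which the bonds change, the electronic energy at B3LYP-D3(BJ)/def2-SVP in the gas phase stands at 31.1 kcal/mol above the minimum at the reactant end of the path; O3-H7 is 1.02 Å long (bond order 0.70), C8-O3 is 2.55 Å long (0.02), N7-H7 is 1.62 Å long (0.20).

One question is still open, the number of stages along the way. On the shape of the path: the blind forecast that the path would run in two stages does not hold: the path has a single stage.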